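The bonds to be made and broken are read from the labelled reaction `Br[C:3]#[N+:4][O-:6].C/[CH:7]=[N:5]/C>>C[C@@H:7]1[O:6][N:4]=[C:3](Br)[N:5]1C`. As drawn, from left to right, this step is a 1,3-dipolar cycloaddition of a nitrile oxide to an imine. On the left stands the nitrile oxide `[O-:6][N+:4]#[C:3]Br`, in which C3 carries a bromine atom and a triple bond to N4. N4 bears a formal positive charge, and O6, bonded to N4, bears a formal negative charge. Its partner is the imine `C/[CH:7]=[N:5]/C`, whose N5 carries a methyl group and whose C7 carries a methyl group and a hydrogen. On the right stands one neutral molecule, `C[C@@H:7]1[O:6][N:4]=[C:3](Br)[N:5]1C`, a five-membered ring of O6, N4, C3, N5 and C7. The new bonds are C3-N5 and O6-C7, and no link between two atoms is gone. C3-N4, a triple bond in the nitrile oxide, is a double bond in the ring, and N5-C7 drops to a single bond. C7, now bonded to O6, N5, a methyl group and a hydrogen, is a stereocentre, drawn with one configuration. A reaction energy is the difference between the separate, relaxed molecules of the two sides; electronic energies in the gas phase are used throughout; one set of geometries, optimised at B3LYP-D3(BJ)/def2-SVP, serves both levels. This step's reaction energy reads -40.5 kcal/mol at B3LYP/def2-SVP and -46.9 kcal/mol at B3LYP-D3(BJ)/def2-SVP: a shift of -6.4 kcal/mol. Over 74 counted steps of this class, the median shift is -7.3 kcal/mol and eight of ten fall between -8.3 kcal/mol and -5.7 kcal/mol; this step, one of those counted, lies inside that span. As to a further step of the class, take 7.3 kcal/mol off its reaction energy at B3LYP/def2-SVP to estimate the one at B3LYP-D3(BJ)/def2-SVP, with a margin of 1.6 kcal/mol, as far as that span reaches from the median; the margin is on the shift between the two levels alone, not on how accurate either level is. On this step: -40.5 kcal/mol less 7.3 kcal/mol gives -47.8 kcal/mol, where B3LYP-D3(BJ)/def2-SVP gives -46.9 kcal/mol; the difference, 0.9 kcal/mol, is inside the margin.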